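A: The forecaster pictured a ring of reacting atoms at the first sight of the structures.

B: Which structures?

A: These, from left to right: `C[C:5]([O:4][C@@H:6](c1cccc(C(F)(F)F)c1)[CH:9]=[CH2:7])=[CH2:2]>>C[C:5](=[O:4])[CH2:2][CH2:7]/[CH:9]=[CH:6]\c1cccc(C(F)(F)F)c1`. As drawn, from left to right, this step is a Claisen-type [3,3]-sigmatropic rearrangement of an allyl vinyl or allyl aryl ether, sulfide or amine.

B: What can anyone read off the drawing?

A: C2-C7 forms and O4-C6 breaks. C5-O4 rises to a double bond and C2-C5 drops to a single bond. C6-C9 rises to a double bond and C9-C7 drops to a single bond. C6 bears the aryl ring with its trifluoromethyl group, and C5 bears a methyl group. The reacting atoms are C2, C5, O4, C6, C9 and C7. The saddle point in question is a boat: its ring of six atoms lies roughly as in the boat form of cyclohexane.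

B: Where did the reasoning go from there?

A: The forecaster reasoned that the aryl ring would stabilise partial positive character at C6 during the stretch of O4-C6. It reasoned that this would favour a transition state with O4-C6 stretched and C2-C7 still long.

B: And the methyl group on C5?

A: The forecaster thought that it would stabilise the incipient carbonyl and lower the barrier further.

B: What about the place of the transition state on the path?

A: The forecaster reasoned that trading a carbon-oxygen single bond and a carbon-carbon double bond for a carbon-oxygen double bond and a carbon-carbon single bond would be strongly exothermic. The forecaster judged that the long forming bond and the partly broken bond would make the transition state central.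

B: And the height of the barrier?

A: The forecaster reasoned that eclipsing and poorer orbital overlap would make the boat path cost more than a chair path.

B: Did it commit to figures?

A: The forecaster concluded with one figure for the barrier and one length each for C2-C7 and O4-C6.

B: Then the calculation. How long is the forming bond at the saddle point?

A: The optimised structure has C2-C7 measuring 2.48 Å at the transition state. The forecast of 2.35 Å for C2-C7 is 0.13 Å shorter than the calculated value and counts as a hit. The path ends with C2-C7 measuring 1.54 Å at the product end of the path.

B: And the bond that breaks?

A: The path takes in O4-C6 measuring 1.43 Å at the reactant end of the path and then O4-C6 measuring 1.97 Å at the transition state. The forecast of 2.05 Å for O4-C6 is 0.08 Å longer than the calculated value and counts as a hit.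

B: What is the look of the saddle point?

A: Bond orders are Wiberg bond orders in the IAO basis and charges are IAO charges, at B3LYP-D3(BJ)/def2-SVP. The calculation has a C2-C7 bond order of 0.26 at the transition state and an O4-C6 bond order of 0.39. C2-C7 has made 26% of its change in bond order, and O4-C6 has made 58% of its change in bond order. The two forming and breaking bonds have made 42% of their change in bond order on average, with a synchronicity of 0.62 at the transition state. For the place of the saddle point on the path, the blind forecast that the transition state would be central holds: the saddle point is central.

B: How do the two bonds stand to each other?

A: O4-C6 is further along than C2-C7 at the transition state, and along the path the bonds change in one stage. The remaining bonds of the ring stand at a C5-O4 bond order of 1.35 at the transition state, a C6-C9 bond order of 1.33 and a C2-C5 bond order of 1.51.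

B: Now the energies.

A: Unless something else is named, an energy here is an enthalpy at ωB97M-V/def2-TZVP on geometries from B3LYP-D3(BJ)/def2-SVP in the gas phase, and a barrier is counted from the reactant at its lowest located minimum. The step as a whole comes with a reaction energy of -20.0 kcal/mol in enthalpy between the separate, relaxed molecules of the two sides at ωB97M-V/def2-TZVP//B3LYP-D3(BJ)/def2-SVP in the gas phase.

B: And how high is the climb?

A: The calculation arrives at a 33.5 kcal/mol barrier in enthalpy above the reactant at its lowest located minimum at ωB97M-V/def2-TZVP//B3LYP-D3(BJ)/def2-SVP in the gas phase. The blind forecast of 30.0 kcal/mol for the barrier in enthalpy above the reactant at its lowest located minimum at ωB97M-V/def2-TZVP//B3LYP-D3(BJ)/def2-SVP in the gas phase lies 3.5 kcal/mol under the calculated value.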